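The one bond that has to be made in `O=[N+]([O-])[C:10](/[CH:1]=[CH:3]\[CH:7]=[CH2:8])=[C:4]=[O:2]>>O=[N+]([O-])[C:10]1=[CH:1][CH:3]=[CH:7][CH2:8][C:4]1=[O:2]` is C4-C8, and no bond has to break outright. C8 is the methylene end of the open chain. C4 is the central carbon of the ketene unit, with O2 on one side and C10 on the other. The drawn product holds a six-membered ring.

The rest of the chain has to reorganise around that new bond. C10-C1 rises to a double bond, and C3-C7 rises to a double bond. C4-C10 drops to a single bond, C1-C3 drops to a single bond, and C7-C8 drops to a single bond. The nitro group stays on C10 on both sides of the arrow.

As drawn, from left to right, this step is a six-electron ring closure of a dienylketene to a cyclohexa-2,4-dienone.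

How high is the saddle point between these two structures? And is there one number for that height, or several? Here energies are given in electronic energy at ωB97M-V/def2-TZVP//B3LYP-D3(BJ)/def2-SVP in the gas phase, unless something else is named, and a barrier is counted from the reactant at its lowest located minimum.

What is the height in the bare electronic energy? The calculation finds a barrier in electronic energy above the reactant at its lowest located minimum at ωB97M-V/def2-TZVP//B3LYP-D3(BJ)/def2-SVP in the gas phase that comes to 10.9 kcal/mol.

What happens once zero-point energy enters? The saddle point then stands at a barrier in electronic energy with zero-point energy above the reactant at its lowest located minimum at ωB97M-V/def2-TZVP//B3LYP-D3(BJ)/def2-SVP in the gas phase that comes to 10.8 kcal/mol. Going from electronic energy to electronic energy with zero-point energy at B3LYP-D3(BJ)/def2-SVP in the gas phase moves the barrier, counted from the reactant at its lowest located minimum, by 0.1 kcal/mol, which counts as about the same.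

And in enthalpy? The step comes to a barrier in enthalpy above the reactant at its lowest located minimum at ωB97M-V/def2-TZVP//B3LYP-D3(BJ)/def2-SVP in the gas phase that comes to 9.9 kcal/mol. Going from electronic energy to enthalpy at B3LYP-D3(BJ)/def2-SVP in the gas phase moves the barrier, counted from the reactant at its lowest located minimum, by 0.9 kcal/mol, which counts as about the same.

Where does free energy put the saddle point? The harmonic treatment yields a barrier in free energy (harmonic, 1 atm) above the reactant at its lowest located minimum at ωB97M-V/def2-TZVP//B3LYP-D3(BJ)/def2-SVP in the gas phase that comes to 12.5 kcal/mol. Going from electronic energy to free energy (harmonic, 1 atm) at B3LYP-D3(BJ)/def2-SVP in the gas phase raises the barrier, counted from the reactant at its lowest located minimum, by 1.6 kcal/mol.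

What changes when the low modes are treated after Grimme? The saddle point comes out with a barrier in free energy (low modes after Grimme, 1 atm) above the reactant at its lowest located minimum at ωB97M-V/def2-TZVP//B3LYP-D3(BJ)/def2-SVP in the gas phase that comes to 12.0 kcal/mol. Going from electronic energy to free energy (low modes after Grimme, 1 atm) at B3LYP-D3(BJ)/def2-SVP in the gas phase raises the barrier, counted from the reactant at its lowest located minimum, by 1.2 kcal/mol.

One choice remains. The standard state of a free energy for dissolved species is the fixed reference concentration at which each species is counted. What does the step show on that footing? The harmonic treatment now carries a barrier in free energy (harmonic, 1 M) above the reactant at its lowest located minimum at ωB97M-V/def2-TZVP//B3LYP-D3(BJ)/def2-SVP in the gas phase that comes to 12.5 kcal/mol. With the low modes after Grimme, the step has a barrier in free energy (low modes after Grimme, 1 M) above the reactant at its lowest located minimum at ωB97M-V/def2-TZVP//B3LYP-D3(BJ)/def2-SVP in the gas phase that comes to 12.0 kcal/mol.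

Where does the step lead, once the ring has closed?

The step shows a -26.7 kcal/mol reaction energy in electronic energy between the minima at the two ends of the path at ωB97M-V/def2-TZVP//B3LYP-D3(BJ)/def2-SVP in the gas phase.

The step has a -25.8 kcal/mol reaction energy in electronic energy between the minima at the two ends of the path at B3LYP-D3(BJ)/def2-SVP in the gas phase.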